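`c1ccccc1COc1c([c:6]([cH:7]c(C(O)=O)c1)[NH:4][C:1]([c:8]1ccccc1)=[O:2])C(=[O:3])c1ccccc1`

A central benzene ring carries a carboxylic acid, a benzyloxy group that reaches its phenyl ring through oxygen and methylene, a benzoyl group whose ketone links a second phenyl ring, and at C6 the nitrogen of a benzamide: `c1ccccc1COc1c([c:6]([cH:7]c(C(O)=O)c1)[NH:4][C:1]([c:8]1ccccc1)=[O:2])C(=[O:3])c1ccccc1`. Read off the drawing, the moving part is C1-N4, the link between the carbonyl carbon C1 and the nitrogen N4, which also bears H4 and the central ring through C6. What happens here is a turn about the bond from carbon to nitrogen of an N-aryl amide. A third phenyl ring sits on C1 through C8, and O3 belongs to the ketone on the ring position beside C6. Both geometries and energies were computed with the neural network potential OrbMol v2.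

The forecaster read C1-N4 as a secondary amide bond whose start placed the aryl carbon C6 syn to O2, with H4 directed at the ketone oxygen O3 in a hydrogen-bonded ring. Turning the bond was taken to break the overlap of the nitrogen lone pair with the carbonyl, a cost the forecaster judged to be reduced here, because the electron-poor ring drew on that lone pair and the phenyl on C1 competed as a donor to the carbonyl. The contact between H4 and O3 was thought able to survive at the saddle, with nitrogen pyramidalised, adding little cost. At the end, the forecaster saw the aryl ring lying cis to the phenyl on C1, the two rings crowding each other and twisting, with loss of conjugation and of the weak contact between O2 and the hydrogen on C7. Less well arranged dipoles and a strained hydrogen bond to O3 pointed the same way, toward a product above the start. At the saddle, the forecaster anticipated C1-N4 stretching toward a single bond.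

The scale is gas-phase electronic energy, from the first minimum. The path passes through a saddle point 13.7 kcal/mol above the start. The path started from one starting conformer. For the barrier the guess came to 15.5 kcal/mol, 1.8 kcal/mol too high. The end lies 6.3 kcal/mol above the start, and the profile carries a return barrier of 7.4 kcal/mol. For end minus start the guess came to 3.5 kcal/mol, 2.8 kcal/mol too low. The potential was fitted to ωB97M-V/def2-TZVPD.

C6 and H4 trade places: C6 is on the side of O2 in the first minimum, H4 in the second minimum. The torsion angle O2-C1-N4-H4 moves from about 175° in the first minimum to 71° in the transition state and to about 10° in the second minimum, and the torsion O2-C1-N4-C6 moves from about -5° through -71° at the saddle to about -160°. C1-N4 is 1.37 Å in the first minimum, 1.44 Å at the transition state and 1.38 Å in the second minimum. The forecast of 1.44 Å for the axis at the saddle point met the computed value. C1-O2 goes from 1.21 Å in the first minimum to 1.20 Å at the transition state and to 1.21 Å in the second minimum. The sum of the three bond angles at N4 goes from 360° in the first minimum to about 350° in the transition structure and to 359° in the second minimum. At the saddle point C6 and H4 straddle the carbonyl plane and lean toward O2. The distance H4···O3 goes from 1.9 Å in the first minimum to 1.9 Å in the transition structure and to 3.2 Å in the second minimum. The group joined through C6-N4 turns as well, and the departure from flat about C6-N4 runs from about 20° through about 35° in the transition state to about 45°. The group joined through C1-C8 turns as well. Only one of the two paths over the top was calculated.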